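Which end of the triple bond joins which atom of the dipole in this addition, and how do the two ways compare?

Begin with the two molecules as drawn, `O=C1CC[N+:4](=[CH2:2])[N-:3]1` and `COC(=O)C[C:6]#[C:5]C`. The ring of the first molecule has five members. In it, N3 carries the formal negative charge and stands next to the carbonyl carbon. Its neighbour N4 carries the formal positive charge and is double-bonded to the methylene carbon C2, outside the ring. In the second molecule, C5 bears a methyl group, and C6 bears a methylene group that leads on to the methyl ester. C5 and C6 are joined by the triple bond.

The new bonds start from C2 and N3, and each of these atoms takes one carbon of the triple bond. That allows two pairings. On path 2, C2-C6 forms and N3-C5 forms, giving `COC(=O)C[C:6]1=[C:5](C)[N:3]2C(=O)CC[N:4]2[CH2:2]1`, with the methyl-bearing carbon joined to N3. On path 1, C2-C5 forms and N3-C6 forms, giving `COC(=O)C[C:6]1=[C:5](C)[CH2:2][N:4]2CCC(=O)[N:3]12`, with the carbon of the ester arm joined to N3. Each product has two five-membered rings fused together. On both paths C2-N4 drops to a single bond, and the carbons of the triple bond are drawn with a double bond in each product.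

Three questions stand open. How far apart are the atoms of each new bond on the way up? How high is each barrier? And what sets the two paths apart?

Take the distances. The calculation finds lengths of 2.13 Å for C2-C6 and 2.35 Å for N3-C5 at the transition state of path 2. Path 1 has lengths of 2.11 Å for C2-C5 and 2.36 Å for N3-C6 at the transition state of path 1.

Now the energies. Here unless something else is named, an energy here is an electronic energy at ωB97M-V/def2-TZVP on geometries from B3LYP-D3(BJ)/def2-SVP in the gas phase and a barrier is counted from the separated molecules. Setting the two paths beside each other, from path 2 to path 1 the barrier in electronic energy above the separated molecules at ωB97M-V/def2-TZVP//B3LYP-D3(BJ)/def2-SVP in the gas phase goes down by 1.8 kcal/mol, from 7.5 kcal/mol to 5.7 kcal/mol. With both barriers in hand, the computed verdict is that path 1 is favoured over path 2, of the paths computed.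

What sets the two saddle points apart? The drawn difference is plain: on path 2 the carbon with the ester arm meets C2, and on path 1 the carbon with the methyl group meets C2. Next comes the question of how far each path has travelled. For that measure, the bond orders are of Wiberg's kind, in the IAO basis, at B3LYP-D3(BJ)/def2-SVP, and the two paths are about the same in the mean share of their change in bond order that the two forming bonds have made and the synchronicity, all at the transition state. As for the place of the saddle point along each path, the transition state is early in both paths.

Turn then to the two products, where the reaction energy in electronic energy between the separate, relaxed molecules of the two sides at ωB97M-V/def2-TZVP//B3LYP-D3(BJ)/def2-SVP in the gas phase on path 2, -60.6 kcal/mol, and that on path 1, -61.3 kcal/mol, are about the same.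

And the barriers at the level that supplied the geometries? The barrier in electronic energy above the separated molecules at B3LYP-D3(BJ)/def2-SVP in the gas phase on path 2, 1.9 kcal/mol, is higher than that on path 1, 0.1 kcal/mol.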